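The forecaster's first thought, as I retell it to myself, was a ring closure in one go. The forecaster pictured a four-carbon diene with fluorine on its end carbon adding across the alkene that carries the amide group.

Let me lay out the structures before I go on. I have `F/[CH:9]=[CH:6]/[CH:2]=[CH2:7]` and `NC(=O)[CH:8]=[CH2:1]`, and the target is `NC(=O)[C@@H:8]1[CH2:7][CH:2]=[CH:6][C@H:9](F)[CH2:1]1`. I name the two molecules now: partner A is `[CH2:7]=[CH:2]/[CH:6]=[CH:9]/F`, which bears C2, C6, C7 and C9, and partner B is `[CH2:1]=[CH:8]C(N)=O`, which bears C1 and C8. C7-C8 forms. C9-C1 forms. C2-C6 rises to a double bond. C7-C2 drops to a single bond. C6-C9 drops to a single bond. C8-C1 drops to a single bond. The product is a six-membered ring. Fluorine stands on C9 and the amide group on C8.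

Now the forecaster's reasoning on the two new bonds. The forecaster reasoned that the amide group pulls electrons out of the alkene. It reasoned that the alkene end away from the carbonyl, C1, would therefore be the more electrophilic end. So the contact at C1 was expected to be the tighter one at the saddle point, and the contact at C8 was expected to stay wider.

Then the barrier. The forecaster thought that fluorine on the diene end would bring no special help. It reasoned that a neutral diene with one activating group on its partner should have a moderate electronic barrier. The forecaster argued that joining two molecules into one should add a free-energy penalty on top.

Then the position of the saddle point. The forecaster judged that both new contacts would still be long next to finished single bonds. It concluded that the diene would be only partly rearranged, so the saddle point should come early.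

I move to the calculation. I start with geometry. The reacting atoms form a ring of six atoms, endo, with the amide carbonyl group s-cis to the reacting C8-C1 double bond. The optimised saddle point shows a C7-C8 distance of 2.38 Å at the transition state. On this contact, the forecast of 2.35 Å for C7-C8 is 0.03 Å shorter than the calculated value and counts as a hit. The other contact comes next, and here I find a C9-C1 distance of 2.14 Å. The forecast of 2.15 Å for C9-C1 is 0.01 Å longer than the calculated value and counts as a hit.

How far have the bonds come? I need a convention here: bond orders are Wiberg bond orders in the IAO basis and charges are IAO charges, at B3LYP-D3(BJ)/def2-SVP. With that fixed, C7-C8 stands at 29% of its change in bond order at the transition state, and C9-C1 stands at 39% of its change in bond order. I also note that on average the two forming bonds stand at 34% of their change in bond order. As to where the saddle point lies, the blind forecast that the transition state would be early holds: this is an early transition state.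

Now how high. Again a convention: the level is M06-2X/def2-TZVP//B3LYP-D3(BJ)/def2-SVP in the gas phase and the energies are given in free energy (low modes after Grimme, 1 M), unless something else is named; a barrier is counted from the separated molecules. The product side comes with a reaction energy in free energy (low modes after Grimme, 1 M) between the separate, relaxed molecules of the two sides at M06-2X/def2-TZVP//B3LYP-D3(BJ)/def2-SVP in the gas phase that comes to -28.6 kcal/mol. The climb itself comes out as a 30.0 kcal/mol barrier in free energy (low modes after Grimme, 1 M) above the separated molecules at M06-2X/def2-TZVP//B3LYP-D3(BJ)/def2-SVP in the gas phase. For the height, the blind forecast of 27.0 kcal/mol for the barrier in free energy (low modes after Grimme, 1 M) above the separated molecules at M06-2X/def2-TZVP//B3LYP-D3(BJ)/def2-SVP in the gas phase lies 3.0 kcal/mol under the calculated value.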